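The bonds that have to be made and broken stand between the labelled atoms of `Clc1cc[c:4]([N+:2]#[C-:3])cc1>>Clc1cc[c:4]([C:3]#[N:2])cc1`: C4-C3 forms and C4-N2 breaks. As drawn, from left to right, this step is a rearrangement of an isocyanide to a nitrile. The reactant is a benzene ring with two substituents on opposite ring carbons: chlorine on one, the isocyano group on the other. C4 is the ring carbon that bears the isocyano group, and N2 is the atom of that group attached to it. N2 carries a formal positive charge and is joined to C3 by a triple bond. C3 is the terminal atom of the group; it carries a formal negative charge, bears no hydrogen and has N2 as its sole neighbour. Besides N2, C4 has two ring carbons as neighbours, each of which bears a hydrogen. The ring holds six carbons and four hydrogens in all. The carbon that bears the chlorine has no label, and it lies three ring bonds from C4 in either direction. Each side of the step is a single neutral molecule, built from the same atoms, and the ring, the chlorine and the triple link between C3 and N2 are present on both sides. In the product, para-chlorobenzonitrile, the new bond joins C4 to C3, and both formal charges are gone: C3 bears C4 and N2, and N2 is now the terminal atom of the cyano group. Geometries from B3LYP-D3(BJ)/def2-SVP; on them electronic energies in the gas phase, barriers from the reactant at its lowest located minimum. At B3LYP/def2-SVP this step's barrier is 41.8 kcal/mol, at B3LYP-D3(BJ)/def2-SVP 42.0 kcal/mol: a move by +0.2 kcal/mol. For that change the class's median is +0.2 kcal/mol over 192 steps computed alike; eight of ten lie between -0.1 kcal/mol and +0.4 kcal/mol; this step lies inside that span. Between B3LYP/def2-SVP and B3LYP-D3(BJ)/def2-SVP the class's median move is small, +0.2 kcal/mol: on a next step of this class computed alike it is the allowance that counts: 0.3 kcal/mol around the barrier at B3LYP/def2-SVP with the median added, as in eight of ten or more of these steps. On this step itself 41.8 kcal/mol with the median added gives 42.0 kcal/mol, 0.0 kcal/mol from the 42.0 kcal/mol at B3LYP-D3(BJ)/def2-SVP: within that allowance.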